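Let us start with what is drawn on the board: `O=[N+]([O-])c1ccc([C@@H:2]([CH:3]=[CH2:9])[O:1][C:4]#[N:7])cc1`. C2 carries three things: the nitrophenyl ring, the vinyl group made of C3 and C9, and the oxygen O1 of the cyanate group. O1 is joined to C4, and C4 is joined to N7 by a triple bond. To reach `O=[N+]([O-])c1ccc(/[CH:2]=[CH:3]/[CH2:9][N:7]=[C:4]=[O:1])cc1`, the bond N7-C9 forms and the bond O1-C2 breaks. The reacting atoms form a ring of six atoms at the transition state.

What would one say from the structures alone? The forecaster reasoned that bond breaking and bond making should be well coupled within the ring. It reasoned that the aryl group would come into conjugation with the new alkene, and that this gain should already be felt in part at the saddle point. The forecaster thought that the nitro group would matter only slightly for the barrier. The forecaster judged the isocyanate linkage to be the more stable one, so it expected a strongly downhill reaction with the conjugation on top.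

Now we need energies, and a convention for them: unless something else is named, an energy here is an electronic energy at ωB97M-V/def2-TZVP on geometries from B3LYP-D3(BJ)/def2-SVP in the gas phase, and a barrier is counted from the reactant at its lowest located minimum. For the climb to the saddle point we write down a barrier in electronic energy above the reactant at its lowest located minimum at ωB97M-V/def2-TZVP//B3LYP-D3(BJ)/def2-SVP in the gas phase that comes to 15.6 kcal/mol. On that climb, the blind forecast of 21.0 kcal/mol for the barrier in electronic energy above the reactant at its lowest located minimum at ωB97M-V/def2-TZVP//B3LYP-D3(BJ)/def2-SVP in the gas phase came out 5.4 kcal/mol too high. Across the whole step the calculation finds a reaction energy in electronic energy between the separate, relaxed molecules of the two sides at ωB97M-V/def2-TZVP//B3LYP-D3(BJ)/def2-SVP in the gas phase that comes to -29.8 kcal/mol. The blind forecast of -26.0 kcal/mol for the reaction energy in electronic energy between the separate, relaxed molecules of the two sides at ωB97M-V/def2-TZVP//B3LYP-D3(BJ)/def2-SVP in the gas phase came out 3.8 kcal/mol too high.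

Next we walk through the kinds of energy. With vibrations at rest included we get a barrier in electronic energy with zero-point energy above the reactant at its lowest located minimum at ωB97M-V/def2-TZVP//B3LYP-D3(BJ)/def2-SVP in the gas phase that comes to 14.8 kcal/mol. The enthalpy of activation is the difference in enthalpy between the saddle point and the reactant, thermal energy of motion included. Here it is a barrier in enthalpy above the reactant at its lowest located minimum at ωB97M-V/def2-TZVP//B3LYP-D3(BJ)/def2-SVP in the gas phase that comes to 14.4 kcal/mol. One column further on the board stands a barrier in free energy (harmonic, 1 atm) above the reactant at its lowest located minimum at ωB97M-V/def2-TZVP//B3LYP-D3(BJ)/def2-SVP in the gas phase that comes to 16.3 kcal/mol. Treating the soft vibrations differently and changing the standard state leaves us with a barrier in free energy (low modes after Grimme, 1 M) above the reactant at its lowest located minimum at ωB97M-V/def2-TZVP//B3LYP-D3(BJ)/def2-SVP in the gas phase that comes to 15.5 kcal/mol.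

Finally we keep the geometries and change the level: with the saddle point and the minima on both sides kept as optimised at B3LYP-D3(BJ)/def2-SVP, the barrier in electronic energy above the reactant at its lowest located minimum in the gas phase comes to 10.2 kcal/mol at B3LYP-D3(BJ)/def2-SVP, 17.5 kcal/mol at M06-2X/def2-TZVP, 17.4 kcal/mol at ωB97X-D/def2-SVP, 14.9 kcal/mol at ωB97X-D/def2-TZVP and 15.6 kcal/mol at ωB97M-V/def2-TZVP. Two of the shifts go on the board as well: set against B3LYP-D3(BJ)/def2-SVP, M06-2X/def2-TZVP//B3LYP-D3(BJ)/def2-SVP raises the barrier, counted from the reactant at its lowest located minimum, by 7.3 kcal/mol, both in electronic energy in the gas phase, and set against B3LYP-D3(BJ)/def2-SVP, ωB97X-D/def2-TZVP//B3LYP-D3(BJ)/def2-SVP raises the barrier, counted from the reactant at its lowest located minimum, by 4.7 kcal/mol, both in electronic energy in the gas phase.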